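`O=[C:1]1[CH2:7][C@:8](c2ccccc2)(C2CCC2)[O:3]1`

Which bonds have to be made and broken, among C7-C1, C8-O3, C7-C8 and O3-C1, in `O=[C:1]1[CH2:7][C@:8](c2ccccc2)(C2CCC2)[O:3]1>>O=[C:1]=[O:3].c1ccc([C:8](C2CCC2)=[CH2:7])cc1`?

As drawn, from left to right, this step is a loss of carbon dioxide from a beta-lactone ([2+2] cycloreversion to an alkene).

On the left stands one molecule, `O=[C:1]1[CH2:7][C@:8](c2ccccc2)(C2CCC2)[O:3]1`, with a four-membered ring that holds one oxygen and one carbonyl carbon. The ring runs from C1 to C7, on to C8, on to O3 and back to C1. C1 is the carbonyl carbon, and C7 is a methylene carbon with two hydrogens. C8 carries a phenyl ring and a cyclobutyl ring, and the drawing gives it a defined configuration. On the right stand two molecules: carbon dioxide, `O=C=O`, and the alkene `C=C(c1ccccc1)C1CCC1`.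

Two bonds of the ring break: C7-C1 and C8-O3. These two stand opposite each other in the ring, with the pair C7 and C8 on one side and the pair C1 and O3 on the other. No bond forms between atoms that were apart on the left. C7-C8 rises to a double bond, and C7 becomes the methylene end of the alkene. O3-C1 rises to a double bond, and the carbonyl oxygen on C1 stays with that pair, giving the carbon dioxide with C1 at its centre. C8 is a stereocentre on the left. As an alkene carbon on the right it is none, and the drawn configuration is gone.

The geometries, the harmonic frequencies and the energies all come from one level, B3LYP-D3(BJ)/def2-SVP in the gas phase; the class is one in which one molecule becomes two; for both reaction energies the reactant side's energy is taken off the product side's: a difference between the separate, relaxed molecules of the two sides.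

This step has an electronic reaction energy of -6.5 kcal/mol; with zero-point energy it stands at -8.9 kcal/mol: a correction of -2.4 kcal/mol.

The correction is a change in zero-point energy, the energy that every vibration keeps even at absolute zero: where one molecule splits, some of its vibrations turn into translation and rotation of the two parts, which takes from the product side's zero-point energy.

Class aside, over 8,144 computed steps in which one molecule becomes two, none larger than 24 non-hydrogen atoms, the corrections centre on a median of -3.8 kcal/mol, with four in five between -5.0 kcal/mol and -2.4 kcal/mol; so a step of no known class is estimated by its electronic reaction energy less 3.8 kcal/mol, with 1.4 kcal/mol as the margin.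

Counting this class alone, 172 steps give a median correction of -2.6 kcal/mol, four in five between -3.2 kcal/mol and -2.3 kcal/mol; the step told here stands inside that range.

The class's rule gives a further step's reaction energy with zero-point energy as its electronic reaction energy less 2.6 kcal/mol, give or take 0.6 kcal/mol (how far that range reaches from its median); the two margins come from how far the corrections scatter; the error of the level itself is in neither.

Worked on this step, the rule by the count of molecules gives -10.3 kcal/mol; computed: -8.9 kcal/mol; 1.4 kcal/mol apart, inside the count's margin of 1.4 kcal/mol.

By the class's median, -6.5 kcal/mol less 2.6 kcal/mol, the estimate for this step is -9.1 kcal/mol: a gap of 0.2 kcal/mol to the computed -8.9 kcal/mol, inside the class's margin of 0.6 kcal/mol; of the two the class's rule lands nearer.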